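The rings of `C1CCNC[C@@H]1[CH2:2][N:5]([C:1]([C@H:6]1[C@@H]([CH2:4]1)c1ccccc1)=[O:7])[c:3]1[cH:8]cc(cc1)-c1ccccc1` are a central benzene ring, a phenyl ring bonded directly to it, a cyclopropane ring bearing a second phenyl ring, and a piperidine ring. The central ring is joined through C3 to N5, at the position opposite its phenyl link. N5 also holds C1, the carbonyl carbon that carries O7, and C2, a methylene whose other bond runs to a carbon of the piperidine ring. C1 is bonded to C6 of the cyclopropane; the ring carbon beside C6 bears the phenyl group, and C4 is the ring methylene. The step is a rotation about the carbon-nitrogen bond of an N-aryl amide. The axis is C1-N5: O7 and C6 sit on its carbon end, while C2 and C3 sit on its nitrogen end. Both geometries and energies stem from a neural network potential, OrbMol v2. Which group faces O7 at each end of the path? How do the torsions pass through the top? Does C1-N5 stretch on the way? Does N5 leave the plane of its neighbours? Do the cyclopropane and the biphenyl unit stay still or follow? What does the passage cost, and where does the finish lie against the start?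

C2 and C3 trade places: C2 is on the side of O7 at the outset, C3 at the finish. At the top the torsion angle O7-C1-N5-C2 comes to 92°; it is about 0° at the outset and about 170° at the finish. At the top the dihedral angle O7-C1-N5-C3 comes to -73°; it is about 175° at the outset and about -5° at the finish. C1-N5 comes to 1.44 Å at the top, against 1.37 Å at the outset and 1.38 Å at the finish. The sum of the three bond angles at N5 goes from 360° at the outset to about 360° at the top and to 360° at the finish. C1-C6 passes from 1.50 Å through 1.48 Å at the top to 1.50 Å. On the carbonyl side, a turn about C1-C6 comes with the motion. The dihedral angle O7-C1-C6-C4 passes from about -35° at the outset to -160° at the top and to about 0° at the finish. The group joined through N5-C3 turns as well. The departure from flat about N5-C3 reads about 0° at the top, against about 75° at the outset and about 55° at the finish.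

Values are gas-phase electronic energy, counted from the starting form. The path crosses a saddle point 17.5 kcal/mol above the start. The path was traced from one initial conformer. The step ends 3.4 kcal/mol above its start. Only one of the two ways over the top was calculated. The finish faces 14.1 kcal/mol for the reverse step. The potential mimics ωB97M-V with def2-TZVPD.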